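`COC(OC)[C@@:1]1(C)[C:2](=O)[CH:7]=[C:6]1C`

Let us look at the ring on the board. It has four atoms: C1, C2, C7 and C6. C1 carries a methyl group and a dimethoxymethyl group, C2 carries the carbonyl oxygen, C7 carries one hydrogen, and C6 carries a methyl group and is double-bonded to C7. Here is the step as drawn: `COC(OC)[C@@:1]1(C)[C:2](=O)[CH:7]=[C:6]1C>>COC(OC)/[C:1](C)=[C:6](\C)[CH:7]=[C:2]=O`. As drawn, from left to right, this step is an electrocyclic ring opening of a cyclobutenone to a vinylketene.

Reading from left to right, C2-C1 breaks. C6-C1 rises to a double bond, C7-C6 drops to a single bond, and C2-C7 rises to a double bond.

How high is the saddle point between these two structures? And when one of us quotes the barrier, which number do we mean? Let us fix a convention: unless something else is named, barriers are counted from the reactant at its lowest located minimum and given in electronic energy, in the gas phase, at ωB97M-V/def2-TZVP//B3LYP-D3(BJ)/def2-SVP. For this saddle point the calculation finds a 32.9 kcal/mol barrier above the reactant at its lowest located minimum, in electronic energy at ωB97M-V/def2-TZVP//B3LYP-D3(BJ)/def2-SVP in the gas phase.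

Now we walk through the kinds of energy, one at a time. With the zero-point energy included, we arrive at a 31.2 kcal/mol barrier above the reactant at its lowest located minimum, in electronic energy with zero-point energy at ωB97M-V/def2-TZVP//B3LYP-D3(BJ)/def2-SVP in the gas phase. Enthalpy comes next, with a 31.1 kcal/mol barrier above the reactant at its lowest located minimum, in enthalpy at ωB97M-V/def2-TZVP//B3LYP-D3(BJ)/def2-SVP in the gas phase. On the geometry side of the calculation, going from electronic energy to enthalpy at B3LYP-D3(BJ)/def2-SVP in the gas phase lowers the barrier, counted from the reactant at its lowest located minimum, by 1.8 kcal/mol.

The free energy of activation is the free-energy gap between the saddle point and the starting minimum, and it is the quantity that goes into a rate constant. The computed value is a 31.2 kcal/mol barrier above the reactant at its lowest located minimum, in free energy (harmonic, 1 atm) at ωB97M-V/def2-TZVP//B3LYP-D3(BJ)/def2-SVP in the gas phase. Giving the low modes their own treatment, we have a 31.2 kcal/mol barrier above the reactant at its lowest located minimum, in free energy (low modes after Grimme, 1 atm) at ωB97M-V/def2-TZVP//B3LYP-D3(BJ)/def2-SVP in the gas phase. Changing the standard state as well, we write down a 31.2 kcal/mol barrier above the reactant at its lowest located minimum, in free energy (low modes after Grimme, 1 M) at ωB97M-V/def2-TZVP//B3LYP-D3(BJ)/def2-SVP in the gas phase.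

So far every count has started from the reactant at its lowest located minimum. Where else can the count begin? The path itself ends, on the reactant side, in a minimum of its own. Counting from there, the calculation arrives at a 31.1 kcal/mol barrier above the minimum at the reactant end of the path, in electronic energy at ωB97M-V/def2-TZVP//B3LYP-D3(BJ)/def2-SVP in the gas phase.

And where does the step lead? The opening has a reaction energy that comes to 3.2 kcal/mol between the minima at the two ends of the path, in electronic energy at ωB97M-V/def2-TZVP//B3LYP-D3(BJ)/def2-SVP in the gas phase. The step shows a reaction energy that comes to 1.1 kcal/mol between the minima at the two ends of the path, in electronic energy at B3LYP-D3(BJ)/def2-SVP in the gas phase.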